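Look first at what sits around the reacting atoms in the drawing: `CN(C)c1ccc([C@H:6]([CH:4]=[CH2:9])[O:7][C:5]#[N:2])cc1>>CN(C)c1ccc(/[CH:6]=[CH:4]/[CH2:9][N:2]=[C:5]=[O:7])cc1`. On the left, C6 is a benzylic carbon. It bears one hydrogen, the oxygen O7, a vinyl group and a benzene ring with a dimethylamino group opposite the point of attachment. The vinyl group is C4 and C9, with C9 as its bare methylene end. O7 carries C5, and C5 is triple-bonded to N2, which makes the group on oxygen a cyano group. Walk along the chain and N2, C5, O7, C6, C4 and C9 stand in a row of six atoms, with N2 at one end and C9 at the other.

That row is where everything happens. N2-C9 forms and O7-C6 breaks. C4-C9 drops to a single bond, N2-C5 drops to a double bond, C6-C4 rises to a double bond, and C5-O7 rises to a double bond. The aryl ring stays on C6, now a carbon of the new alkene, and the methylene C9 ends up carrying an isocyanate group.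

Both paths start from the same molecule, `[CH2:9]=[CH:4][C@H:6]([O:7][C:5]#[N:2])c1ccc(N(C)C)cc1`, and make and break the same bonds. The E-alkene path ends at `CN(C)c1ccc(/[CH:6]=[CH:4]/[CH2:9][N:2]=[C:5]=[O:7])cc1`, and the Z-alkene path ends at `CN(C)c1ccc(/[CH:6]=[CH:4]\[CH2:9][N:2]=[C:5]=[O:7])cc1`. Only the arrangement across the new double bond tells them apart: the aryl ring and C9 stand on opposite sides in the one product and on the same side in the other.

From the structures alone, one would expect the aryl group on C6 to make the difference. The forecaster reasoned that this group would sit pseudo-equatorial on the way to the E-alkene. The forecaster reasoned that it would sit pseudo-axial on the way to the Z-alkene. The forecaster argued that the pseudo-axial group would be pushed toward the migrating fragment and the inner hydrogen of C9. The forecaster thought that the E-alkene path would also keep the ring in better conjugation with the forming alkene, while the Z-alkene path would twist the ring out of that plane. The forecaster expected that the E-alkene path would have the lower barrier. The forecaster guessed a definite size for the gap between the two barriers.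

Here the level is ωB97M-V/def2-TZVP//B3LYP-D3(BJ)/def2-SVP in the gas phase, energies are told in electronic energy and a barrier is measured from the reactant at its lowest located minimum, save where something else is named. On the direction of the gap, the blind forecast that the E-alkene path would have the lower barrier holds: the barrier in electronic energy above the reactant at its lowest located minimum at ωB97M-V/def2-TZVP//B3LYP-D3(BJ)/def2-SVP in the gas phase on the E-alkene path, 11.8 kcal/mol, is lower than that on the Z-alkene path, 16.1 kcal/mol. The blind forecast of 3.0 kcal/mol for the gap by which the E-alkene path would lie below the other, both barriers taken in electronic energy above the reactant at its lowest located minimum at ωB97M-V/def2-TZVP//B3LYP-D3(BJ)/def2-SVP in the gas phase, came out 1.3 kcal/mol too small, which counts as a hit.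

The barrier in electronic energy above the reactant at its lowest located minimum at ωB97M-V/def2-TZVP//B3LYP-D3(BJ)/def2-SVP in the gas phase of the Z-alkene path lies 4.3 kcal/mol above that of the E-alkene path. The E-alkene path is favoured over the Z-alkene path, of the paths computed. A second pair of barriers is worth a look: the barrier in electronic energy above the reactant at its lowest located minimum at B3LYP-D3(BJ)/def2-SVP in the gas phase on the Z-alkene path, 9.1 kcal/mol, is higher than that on the E-alkene path, 6.2 kcal/mol. The products get their own comparison: the reaction energy in electronic energy between the reactant and the product, each at its lowest located minimum at ωB97M-V/def2-TZVP//B3LYP-D3(BJ)/def2-SVP in the gas phase on the E-alkene path, -27.8 kcal/mol, is lower than that on the Z-alkene path, -26.4 kcal/mol.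

Now to the transition states, where the reacting atoms form a ring of six atoms on both paths. The optimised structures give 2.88 Å for N2-C9 and 1.98 Å for O7-C6 at the E-alkene transition state, and 2.76 Å for N2-C9 and 2.07 Å for O7-C6 at the Z-alkene transition state. Side by side, O7-C6 at the Z-alkene transition state, 2.07 Å, is longer than that bond at the E-alkene transition state, 1.98 Å.

Distances are one measure, and bond orders are another. By bond order is meant the Wiberg bond order in the IAO basis, at B3LYP-D3(BJ)/def2-SVP. For the breaking bond, the share of its change in bond order that O7-C6 has made at the E-alkene transition state, 55%, is smaller than that at the Z-alkene transition state, 62%. For the forming bond, the share of its change in bond order that N2-C9 has made at the E-alkene transition state, 6%, and that at the Z-alkene transition state, 8%, are about the same. Within each path, O7-C6 is further along than N2-C9 at the E-alkene transition state, and O7-C6 is further along than N2-C9 at the Z-alkene transition state. As for the place on the path, the transition state is early in both paths.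

And the N2-C9 distance at the transition state, set beside the barrier?

In this pair the lower barrier in electronic energy above the reactant at its lowest located minimum at ωB97M-V/def2-TZVP//B3LYP-D3(BJ)/def2-SVP in the gas phase goes with the longer N2-C9 distance at the transition state.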